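`COC(=O)[C:4]1=[C:7](c2ccccn2)[N:3](C)[C:10](=[O:5])[C:6]1=[O:9]`

Put your finger on N3-C10 and C10-C6 in the reaction as drawn: `COC(=O)[C:4]1=[C:7](c2ccccn2)[N:3](C)[C:10](=[O:5])[C:6]1=[O:9]>>COC(=O)[C:4](/[C:7](c1ccccn1)=[N:3]/C)=[C:6]=[O:9].[C-:10]#[O+:5]`. The step drawn here, read from left to right, is a loss of carbon monoxide from a pyrrole-2,3-dione to an imidoylketene.

What is the molecule on the left? It has a single five-membered ring, closed by N3, C7, C4, C6 and C10. C10 carries O5 and C6 carries O9, each as a carbonyl group, and these two carbonyl carbons are bonded to each other. N3 is the ring nitrogen, with a methyl group on it. C4-C7 is the double bond of the ring. C4 carries a methyl ester group, and C7 carries a pyridine ring, joined through the carbon next to the pyridine nitrogen.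

What stands on the right? You have two molecules there. One is carbon monoxide, made of C10 and O5 alone, drawn with a triple bond, a formal negative charge on C10 and a formal positive charge on O5. The other is the open-chain imidoylketene, which holds all the remaining atoms.

How do the bonds of that chain differ from those of the ring? N3-C10 and C10-C6 break, and you will find no bond on the right between a new pair of atoms. N3-C7 rises to a double bond, which makes N3 an imine nitrogen. C4-C7 drops to a single bond. C6-C4 rises to a double bond, and C6 now has two double bonds, one to C4 and one to O9.

The energies are electronic, in the gas phase; reaction energies are differences between the separate, relaxed molecules of the two sides; the geometries come from B3LYP-D3(BJ)/def2-SVP and stay the same at both levels. This step's reaction energy is 41.6 kcal/mol at B3LYP-D3(BJ)/def2-SVP and 32.2 kcal/mol at B3LYP-D3(BJ)/def2-TZVP; that is a shift of -9.4 kcal/mol. Within the class, over 226 counted steps, the shift has a median of -9.1 kcal/mol, eight of ten from -9.6 kcal/mol to -8.5 kcal/mol; this step, one of those counted, lies inside that span. For a further step of this class, take 9.1 kcal/mol off its reaction energy at B3LYP-D3(BJ)/def2-SVP to estimate the one at B3LYP-D3(BJ)/def2-TZVP, with a margin of 0.6 kcal/mol, as far as that span reaches from the median; the margin is on the shift between the two levels alone, not on how accurate either level is. Applied to this step, the rule turns 41.6 kcal/mol into 32.5 kcal/mol (less 9.1 kcal/mol); the calculation at B3LYP-D3(BJ)/def2-TZVP has 32.2 kcal/mol; the difference, 0.3 kcal/mol, is inside the margin.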